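`N#CC[N:2]=[N+:4]=[N-:8].COC(OC)[CH:5]=[CH2:9]`

Five atoms carry every change in this step: N2, N4 and N8 of the azide `N#CC[N:2]=[N+:4]=[N-:8]`, and C5 and C9 of the alkene `COC(OC)[CH:5]=[CH2:9]`. At the saddle point these reacting atoms form a ring of five. What has to happen inside it can be read from the drawn structures. N2, the nitrogen that bears the cyanomethyl group, meets the methylene end of the alkene, and N2-C9 forms. N8, the outer nitrogen of the azide, meets the carbon that bears the dimethoxymethyl group, and N8-C5 forms. The bond C9-C5 drops to a single bond, and so does N2-N4. The product is `COC(OC)[C@@H:5]1[N:8]=[N:4][N:2](CC#N)[CH2:9]1`, with N4 and N8 still joined by a double bond as drawn.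

So much for the drawing. A sceptic asks next what a barrier for this step is worth as a number. How high is it, and at which level? How does the answer differ when the level is exchanged and the structures are kept? What is released by the ring closure, and how does that number differ between the levels?

Before any energy can be read, its convention has to be known: the level is B3LYP-D3(BJ)/def2-SVP in the gas phase and the energies are given in electronic energy, unless something else is named; a barrier is counted from the separated molecules. The saddle point and the minima on both sides were optimised at that level, and every other level is a single point on those structures.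

What does the geometry's own level say of the climb? The calculation finds a barrier of 8.8 kcal/mol in electronic energy above the separated molecules at B3LYP-D3(BJ)/def2-SVP in the gas phase. What of the other four levels? The next in line yields a barrier of 15.9 kcal/mol in electronic energy above the separated molecules at B3LYP/6-31G(d)//B3LYP-D3(BJ)/def2-SVP in the gas phase. Then comes a barrier of 13.0 kcal/mol in electronic energy above the separated molecules at PBE0-D3(BJ)/def2-TZVP//B3LYP-D3(BJ)/def2-SVP in the gas phase. With the last functional and its first basis set, the result is a barrier of 14.8 kcal/mol in electronic energy above the separated molecules at ωB97X-D/6-311+G(d,p)//B3LYP-D3(BJ)/def2-SVP in the gas phase. Its second basis set brings a barrier of 13.2 kcal/mol in electronic energy above the separated molecules at ωB97X-D/def2-SVP//B3LYP-D3(BJ)/def2-SVP in the gas phase.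

Now the reaction energies, in the same order. The optimisation level has a -34.5 kcal/mol reaction energy in electronic energy between the separate, relaxed molecules of the two sides at B3LYP-D3(BJ)/def2-SVP in the gas phase. The single points begin with a -28.7 kcal/mol reaction energy in electronic energy between the separate, relaxed molecules of the two sides at B3LYP/6-31G(d)//B3LYP-D3(BJ)/def2-SVP in the gas phase. After it stands a -36.0 kcal/mol reaction energy in electronic energy between the separate, relaxed molecules of the two sides at PBE0-D3(BJ)/def2-TZVP//B3LYP-D3(BJ)/def2-SVP in the gas phase. The fourth entry is a -36.9 kcal/mol reaction energy in electronic energy between the separate, relaxed molecules of the two sides at ωB97X-D/6-311+G(d,p)//B3LYP-D3(BJ)/def2-SVP in the gas phase. The fifth is a -41.0 kcal/mol reaction energy in electronic energy between the separate, relaxed molecules of the two sides at ωB97X-D/def2-SVP//B3LYP-D3(BJ)/def2-SVP in the gas phase.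

What remains to be known is the distance of each barrier from that of the optimisation level. Set against B3LYP-D3(BJ)/def2-SVP, B3LYP/6-31G(d)//B3LYP-D3(BJ)/def2-SVP raises the barrier, counted from the separated molecules, by 7.2 kcal/mol, both in electronic energy in the gas phase. Set against B3LYP-D3(BJ)/def2-SVP, PBE0-D3(BJ)/def2-TZVP//B3LYP-D3(BJ)/def2-SVP raises the barrier, counted from the separated molecules, by 4.2 kcal/mol, both in electronic energy in the gas phase. Set against B3LYP-D3(BJ)/def2-SVP, ωB97X-D/6-311+G(d,p)//B3LYP-D3(BJ)/def2-SVP raises the barrier, counted from the separated molecules, by 6.1 kcal/mol, both in electronic energy in the gas phase. Set against B3LYP-D3(BJ)/def2-SVP, ωB97X-D/def2-SVP//B3LYP-D3(BJ)/def2-SVP raises the barrier, counted from the separated molecules, by 4.4 kcal/mol, both in electronic energy in the gas phase.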